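`COC(=O)Oc1cccc[c:4]1[O:3]/[C:5](C)=[N:6]/C>>COC(=O)Oc1cccc[c:4]1[N:6](C)[C:5](C)=[O:3]`

`CCC(=O)c1cccc[c:4]1[O:3]/[C:5](C)=[N:6]/C>>CCC(=O)c1cccc[c:4]1[N:6](C)[C:5](C)=[O:3]`

Read from left to right, both reactions drawn here are of one class: each is a Chapman rearrangement.

Both reactions share one reacting core. A benzene ring is bonded through its carbon C4 to the oxygen O3, O3 is bonded to C5, and C5 carries a methyl group and a double bond to the nitrogen N6, which has a methyl group of its own. Each starting molecule is an aryl imidate. In both reactions the ring passes from oxygen to nitrogen: C4-N6 forms and C4-O3 breaks. O3-C5 rises to a double bond and C5-N6 drops to a single bond.

The one group that is changed stands on the ring carbon next to C4, ortho to O3. In the methoxycarbonyloxy member it is a methyl carbonate, joined to the ring through an oxygen atom; from there the chain runs to a carbonyl carbon, a second oxygen and a methyl group. In the propanoyl member it is a ketone, joined to the ring through its carbonyl carbon, which also bears an ethyl group. This group sits on a neighbour of C4, and none of its own bonds forms or breaks.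

Each product is a tertiary amide. N6 bears the ring at C4, its methyl group and C5, and C5 bears its methyl group and the carbonyl oxygen O3.

At 1.0 kcal/mol or less a gap counts as too close to call; the numbers compared are barriers at B3LYP-D3(BJ)/def2-SVP in the gas phase; the geometries come from B3LYP-D3(BJ)/def2-SVP for both kinds of energy, the harmonic frequencies from the same level; either member's barrier starts from the reactant at its lowest located minimum; to get the zero-point-corrected energy, the harmonic vibrations' zero-point energy is added to the electronic energy.

The methoxycarbonyloxy member's barrier stands at 39.7 kcal/mol and the propanoyl member's at 33.7 kcal/mol in electronic energy: the propanoyl member has the lower barrier, by 6.0 kcal/mol.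

In the zero-point-corrected energy the calculation gives 38.4 kcal/mol for the methoxycarbonyloxy member and 33.0 kcal/mol for the propanoyl member; the propanoyl member's is the lower by 5.4 kcal/mol.

The methoxycarbonyloxy member's barrier moves by -1.3 kcal/mol from electronic energy to the zero-point-corrected energy, the propanoyl member's by -0.7 kcal/mol: the gap (the propanoyl member's barrier less the methoxycarbonyloxy member's) goes from -6.0 kcal/mol to -5.4 kcal/mol and so moves by 0.6 kcal/mol.

Taking the counted pairs of the class together, 178 pairs of 132 reactions, barriers move by 1.6 kcal/mol in the median, gaps by 0.2 kcal/mol, each taken without its sign; in eight of ten pairs the gap moves by 0.3 kcal/mol at most; the order that is called in electronic energy, in 99 pairs, stands in the zero-point-corrected energy in 86, is turned round in none and is too close to call in 13; this pair is among those counted.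

If a further pair of this class is in question, what the gap is in electronic energy serves as the estimate in the zero-point-corrected energy, and eight of ten stay within 0.3 kcal/mol of that; against a gap's 0.2 kcal/mol, a barrier's own median move is 1.6 kcal/mol: twice as much or more; what is counted is what the change of the kind of energy does to a pair's gap, not the error of the harmonic treatment.

With 0.6 kcal/mol, the move of this pair's gap lies beyond the allowance of 0.3 kcal/mol; the propanoyl member has the lower barrier in electronic energy and in the zero-point-corrected energy alike: the order holds.

How often such an estimate holds was counted on some computed cases of the class; for further cases it may hold less often.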